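`CN(C)[CH2:1][CH2:3][N+:7](C)(C)[O-:8]`

H1-O8 has to form, and H1-C1 and C3-N7 have to break, in `CN(C)[CH2:1][CH2:3][N+:7](C)(C)[O-:8]>>CN(C)[CH:1]=[CH2:3].C[N:7](C)[OH:8]`. The step drawn here, read from left to right, is a Cope elimination.

What is the reactant? It is one molecule, `CN(C)[CH2:1][CH2:3][N+:7](C)(C)[O-:8]`, an amine oxide. N7 carries two methyl groups and C3, is bonded to O8, and bears a formal positive charge. O8 is bonded to N7 alone and bears a formal negative charge. C1 and C3 are both methylene carbons, and C1 also bears the dimethylamino group.

Which bonds change? H1 passes from C1 to O8: H1-O8 forms and H1-C1 breaks. C3-N7 breaks, and C1-C3 rises to a double bond.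

What comes out? Two uncharged molecules: `[CH2:3]=[CH:1]N(C)C`, with the dimethylamino group on C1, and `C[N:7](C)[OH:8]`, in which O8 holds the former H1 and N7.

Every barrier here is an electronic energy at B3LYP-D3(BJ)/def2-SVP; barriers are heights above the reactant at its lowest located minimum; a solvent model enters by single points alone, on the geometries optimised in the gas phase. This step's barrier is 20.1 kcal/mol in the gas phase and 25.5 kcal/mol in a conductor-like polarizable continuum model of acetonitrile; that makes a shift of +5.4 kcal/mol. Among the steps counted for the class, 73 in all, the barrier shifts by a median of +4.5 kcal/mol, in eight of ten steps by +2.5 kcal/mol to +5.5 kcal/mol; this step is one of the counted; it lies within that span. When a further step of the class is taken up, add 4.5 kcal/mol to the value in the gas phase, and the result estimates that step's barrier in the conductor-like model of acetonitrile, in most cases within 2.0 kcal/mol (so far does the span reach from its median); the margin is as wide as the shift scatters in the class and says nothing of a model's accuracy. With this step's own numbers the rule reads 20.1 kcal/mol plus 4.5 kcal/mol, or 24.6 kcal/mol, and the calculation in the conductor-like model of acetonitrile has 25.5 kcal/mol, a distance of 0.9 kcal/mol, inside the margin; without the 4.5 kcal/mol of the rule the gap is 5.4 kcal/mol.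

How often such an estimate holds was counted on some computed cases of the class; for further cases it may hold less often.

B3LYP-D3(BJ)/def2-SVP puts this step's gas-phase barrier too low: on the same geometries ωB97M-V/def2-TZVP gives 27.9 kcal/mol.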